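`[BH3-:3][NH3+:8].COC[C:4](c1ccc(Cl)cc1)=[O:6]`

Notes to self, starting from what is drawn. The carbonyl carbon C4 of `COC[C:4](c1ccc(Cl)cc1)=[O:6]` carries two groups beside O6: a methoxymethyl group and a para-chlorophenyl group. The ring of that group is a six-membered carbon ring, with the chlorine opposite the point of attachment. In `[BH3-:3][NH3+:8]`, boron B3 and nitrogen N8 are joined, and each bears three hydrogens. H3 is one of those on B3, and H8 is one of those on N8. As drawn, boron has a formal minus charge and nitrogen a formal plus charge. The whole reaction: `[BH3-:3][NH3+:8].COC[C:4](c1ccc(Cl)cc1)=[O:6]>>[BH2:3][NH2:8].COC[C@@H:4](c1ccc(Cl)cc1)[OH:6]`. As drawn, from left to right, this step is a transfer of two hydrogens from an amine borane to a carbonyl group.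

Now the bonds. H3 starts on boron and ends on the carbonyl carbon: B3-H3 breaks and H3-C4 forms. H8 starts on nitrogen and ends on the carbonyl oxygen: H8-N8 breaks and H8-O6 forms. Two bonds form and two break, all in the same step. C4-O6 drops to a single bond. The methoxymethyl group and the para-chlorophenyl group stay on C4 untouched, and boron and nitrogen stay bonded to each other.

What is new in `COC[C@H:4]([OH:6])c1ccc(Cl)cc1` is a hydroxyl group and a carbon-hydrogen bond at the old carbonyl carbon: O6 now bears the former H8, and C4 now bears the former H3 and is a stereocentre, drawn with one defined configuration. In `BN`, boron and nitrogen each bear two hydrogens, and neither atom has a formal charge.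

Barriers from the complex of the two partners, in electronic energy, in the gas phase, on geometries optimised at B3LYP-D3(BJ)/def2-SVP. The two molecules first bind to a complex that lies 13.5 kcal/mol below them at B3LYP-D3(BJ)/def2-SVP; the saddle point lies above that complex and 0.3 kcal/mol below the separated molecules: hence the barriers here count from the complex. Keep basis-set superposition in mind: with a double-zeta basis, partners that sit close use each other's basis functions, so the complex and the saddle point both come out a few kcal/mol too low relative to the separated molecules. 13.2 kcal/mol at B3LYP-D3(BJ)/def2-SVP, 14.9 kcal/mol at B3LYP-D3(BJ)/def2-TZVP: this step's barrier moves by +1.7 kcal/mol between the two. Among the 155 steps of its class computed alike the median move is +1.4 kcal/mol; between +0.7 kcal/mol and +1.9 kcal/mol lie eight of ten: this step lies inside that span. In eight of ten or more of these steps the class's median, added to the barrier at B3LYP-D3(BJ)/def2-SVP, gave the barrier at B3LYP-D3(BJ)/def2-TZVP to within 0.7 kcal/mol: on a next step of the class computed alike allow for that much. On this step itself 13.2 kcal/mol with the median added gives 14.6 kcal/mol, 0.3 kcal/mol from the 14.9 kcal/mol at B3LYP-D3(BJ)/def2-TZVP: within that allowance; taken as it is, the barrier at B3LYP-D3(BJ)/def2-SVP misses that at B3LYP-D3(BJ)/def2-TZVP by 1.7 kcal/mol; this step is itself among the 155 steps counted.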